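What sits on the reacting atoms, before any calculation is allowed to speak? In `COC(=O)[CH-:7]S(C)(=O)=O.C=C(F)[CH:8]=[O:5]>>C=C(F)[C@@H:8]([C@H:7](C(=O)OC)S(C)(=O)=O)[O-:5]`, C7 carries a formal negative charge, an ester group and a methylsulfonyl group, while C8 is an aldehyde carbon with one hydrogen, double-bonded to O5, and its neighbouring carbon bears a fluorine and a methylene end. Partner A is `COC(=O)[CH-:7]S(C)(=O)=O`, which bears C7, and partner B is `C=C(F)[CH:8]=[O:5]`, which bears O5 and C8. The step drawn here, read from left to right, is a 1,2-addition of a nucleophile to the carbonyl group of an unsaturated carbonyl compound.

What has to change? One new bond is drawn: C7-C8 forms. The C8-O5 double bond drops to a single bond, and O5 ends up with the formal negative charge.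

What could be said from the drawing alone? One would expect the negative charge on C7 to be spread into the ester and sulfonyl groups. The forecaster reasoned that C7 would have to give up that stabilisation on bonding, and that this would raise the barrier. C8 should be a reactive aldehyde carbon, easy to reach, and that should work against the cost. The forecaster reasoned that a stabilised carbon like C7 would need a close approach to commit to the new bond.

All of that waits on numbers. Is the top of the path a genuine saddle point? The optimised structure has a single imaginary frequency of 142i cm-1. How close must the two carbons come? The saddle point has C7-C8 at 2.07 Å at the transition state, and the path ends with C7-C8 at 1.60 Å at the product end of the path. The blind forecast of 2.10 Å for C7-C8 at the transition state is 0.03 Å longer than the calculated value and counts as a hit.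

How far has the bonding come at that point? For that question a definition is needed: charges are IAO charges and bond orders are Wiberg bond orders in the IAO basis, at B3LYP-D3(BJ)/ma-def2-SVP (with p functions on hydrogen). The saddle point has a C7-C8 bond order of 0.46 at the transition state beside a C8-O5 bond order of 1.47. C7-C8 has made 47% of its change in bond order, and this is a central transition state.

Which partner gives electrons, and how many? Partner A has given up 0.46 e of charge at the transition state, and partner B has taken up 0.46 e of charge at the transition state. Do the frontier orbitals point the same way? The gap from the HOMO of partner B to the LUMO of partner A at B3LYP-D3(BJ)/ma-def2-SVP (with p functions on hydrogen), 8.2 eV, is larger than the gap from the HOMO of partner A to the LUMO of partner B at B3LYP-D3(BJ)/ma-def2-SVP (with p functions on hydrogen), 2.9 eV.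

Now the energies: what follows is electronic energy at ωB97M-V/def2-TZVP on geometries from B3LYP-D3(BJ)/ma-def2-SVP (with p functions on hydrogen) in a conductor-like polarizable continuum model of dimethyl sulfoxide, with each barrier counted from the complex of the two partners, wherever nothing else is named; the geometries were optimised in that medium too. What does it cost to bend each partner into shape, and what do the bent partners offer in return? The electronic distortion energy of partner A at B3LYP-D3(BJ)/ma-def2-SVP (with p functions on hydrogen) in a conductor-like polarizable continuum model of dimethyl sulfoxide, 7.9 kcal/mol, is smaller than that of partner B, 13.2 kcal/mol. The contact itself brings an electronic interaction energy of -21.1 kcal/mol between the two distorted partners at the transition state at B3LYP-D3(BJ)/ma-def2-SVP (with p functions on hydrogen) in a conductor-like polarizable continuum model of dimethyl sulfoxide.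

How high, then, is the step? The calculation arrives at a barrier that comes to 2.8 kcal/mol above the complex of the two partners, in electronic energy at ωB97M-V/def2-TZVP//B3LYP-D3(BJ)/ma-def2-SVP (with p functions on hydrogen) in a conductor-like polarizable continuum model of dimethyl sulfoxide. The blind forecast of 11.0 kcal/mol for the barrier in electronic energy above the complex of the two partners at ωB97M-V/def2-TZVP//B3LYP-D3(BJ)/ma-def2-SVP (with p functions on hydrogen) in a conductor-like polarizable continuum model of dimethyl sulfoxide lies 8.2 kcal/mol over the calculated value.

And where does the step end? The path closes with a -6.5 kcal/mol reaction energy between the minima at the two ends of the path, in electronic energy at ωB97M-V/def2-TZVP//B3LYP-D3(BJ)/ma-def2-SVP (with p functions on hydrogen) in a conductor-like polarizable continuum model of dimethyl sulfoxide.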